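Note to self: one step, read straight off the drawing. In `C[C:2]#[N+:7][CH2-:8].CN(C)C(=O)[C:6]#[N:5]>>CN(C)C(=O)[C:6]1=[N:5][CH2:8][N:7]=[C:2]1C` the reacting atoms carry these groups: C2 has a methyl group, C8 is a methylene end, C6 has the carbonyl carbon of a dimethylamide group, and N5 is the bare end of the cyano group.

The step drawn here, read from left to right, is a 1,3-dipolar cycloaddition of a nitrile ylide to a cyano group.

The left side holds two separate molecules. The ylide `[CH2-:8][N+:7]#[C:2]C` has a reacting chain of three heavy atoms, C2, N7 and C8, with a triple bond from C2 to N7, a formal plus charge on N7 and a formal minus charge on C8. The cyano compound `CN(C)C(=O)[C:6]#[N:5]` has C6 triple-bonded to N5 and carries no formal charge. The right side holds `CC1=NCN=C1C(=O)N(C)C`, one neutral molecule with a five-membered ring.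

Two bonds are new: C2-C6 joins the methyl-bearing carbon of the ylide to the cyano carbon, and C8-N5 joins the methylene end to the cyano nitrogen. C6-N5 is drawn triple on the left and double on the right. The ylide's carbon-nitrogen triple bond likewise appears as a double bond in the product, between the same two atoms. Neither of these two links is gone outright; each has lost one of its bonds. In the ring, C8 has two single bonds to nitrogen, one to N5 and one to N7, while C2 and C6 each have a double bond to a ring nitrogen.

Both reaction energies are differences between the separate, relaxed molecules of the two sides, product side less reactant side; energies, geometries and harmonic frequencies alike come from B3LYP-D3(BJ)/def2-SVP, gas phase; throughout this class two molecules become one; each species counts as an ideal gas at 1 atm, 298.15 K. This step's reaction energy is -66.3 kcal/mol in electronic energy and -47.7 kcal/mol in free energy: a correction of +18.6 kcal/mol. The entropy term alone comes to +14.7 kcal/mol: the product is one molecule where two moved and turned freely, and that motion is now vibration; zero-point energy and thermal enthalpy make up the other +3.9 kcal/mol of the correction. Taking every class together, over 22,021 computed steps in which two molecules become one, none larger than 28 non-hydrogen atoms, the corrections have their median at +18.1 kcal/mol; +16.1 kcal/mol to +19.7 kcal/mol holds four in five; a step of an unknown class can go by this: add 18.1 kcal/mol to its electronic reaction energy, give or take 2.0 kcal/mol. That margin comes from the classes counted, most of them cycloadditions, and does not hold for every class: many steps that join two molecules add only about 15 kcal/mol. In this one class 39 steps are counted: median correction +18.8 kcal/mol, four fifths of them between +18.3 kcal/mol and +19.8 kcal/mol; the step told here stands inside that range. The class's rule gives a further step's reaction energy in free energy as its electronic reaction energy plus 18.8 kcal/mol, give or take 1.0 kcal/mol (how far that range reaches from its median); both margins are on the correction between the two kinds of energy, neither on the level's own error. On this step the coarser rule gives -48.2 kcal/mol against -47.7 kcal/mol computed: 0.5 kcal/mol apart, inside the coarser rule's margin of 2.0 kcal/mol. The class's rule yields -66.3 kcal/mol plus 18.8 kcal/mol, that is -47.5 kcal/mol, and leaves 0.2 kcal/mol to the computed -47.7 kcal/mol: inside the class's margin of 1.0 kcal/mol; on this step the class's rule is the closer of the two.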